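Question: what is the barrier of the step `N#Cc1cccc([C@H:7]2[CH2:10][C@@H:8]3[CH:4]=[CH:11][C@H:6]2[CH:2]=[CH:1]3)c1>>N#Cc1cccc([CH:7]=[CH2:10])c1.[cH:8]1[cH:4][cH:11][cH:6][cH:2][cH:1]1`, and which of its possible numbers does that phrase mean?

C7 carries the cyanophenyl ring and one hydrogen, and it is bonded to C6 and to the methylene carbon C10. C10 is bonded to C8. C6 and C8 are the two bridgeheads: C6 also bears C2 and C11, and C8 also bears C1 and C4. C4-C11 and C2-C1 are drawn as double bonds. The bonds C6-C7 and C8-C10 break, so C7 and C10 leave as the vinyl group of `[CH2:10]=[CH:7]c1cccc(C#N)c1`, and C1, C2, C4, C6, C8 and C11 leave as `c1ccccc1`. C7-C10 rises to a double bond.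

As drawn, from left to right, this step is a retro-Diels-Alder loss of an alkene from a bicyclooctadiene to an arene.

The forecaster reasoned that both bonds must stretch considerably before the new benzene ring pays anything back. The aryl group on C7 should carry partial radical or cationic character, so the barrier should come out somewhat below that of the bare parent bicycle. The forecaster argued that the gain of the benzene ring nearly offsets the loss of two sigma bonds against one pi bond. Conjugation of the new double bond with the cyanophenyl ring should help, but the forecaster judged that the step would still end uphill in electronic energy.

To fix the convention, unless the sentence names something else, read every energy as electronic energy at ωB97M-V/def2-TZVP on geometries from B3LYP-D3(BJ)/def2-SVP in the gas phase and every barrier as measured from the reactant at its lowest located minimum.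

The calculation gives a 31.7 kcal/mol barrier above the reactant at its lowest located minimum, in electronic energy at ωB97M-V/def2-TZVP//B3LYP-D3(BJ)/def2-SVP in the gas phase. As for the height, the blind forecast of 40.0 kcal/mol for the barrier in electronic energy above the reactant at its lowest located minimum at ωB97M-V/def2-TZVP//B3LYP-D3(BJ)/def2-SVP in the gas phase came out 8.3 kcal/mol too high.

Next in line stands a 29.2 kcal/mol barrier above the reactant at its lowest located minimum, in electronic energy with zero-point energy at ωB97M-V/def2-TZVP//B3LYP-D3(BJ)/def2-SVP in the gas phase. The quantity that comes after it is the heat taken up at constant pressure in going from the reactant to the saddle point, thermal motion included. That step brings a 29.6 kcal/mol barrier above the reactant at its lowest located minimum, in enthalpy at ωB97M-V/def2-TZVP//B3LYP-D3(BJ)/def2-SVP in the gas phase. Free energy then brings a 28.8 kcal/mol barrier above the reactant at its lowest located minimum, in free energy (harmonic, 1 atm) at ωB97M-V/def2-TZVP//B3LYP-D3(BJ)/def2-SVP in the gas phase. The treatment of low modes enters with a 28.8 kcal/mol barrier above the reactant at its lowest located minimum, in free energy (low modes after Grimme, 1 atm) at ωB97M-V/def2-TZVP//B3LYP-D3(BJ)/def2-SVP in the gas phase. The standard state enters with a 28.8 kcal/mol barrier above the reactant at its lowest located minimum, in free energy (harmonic, 1 M) at ωB97M-V/def2-TZVP//B3LYP-D3(BJ)/def2-SVP in the gas phase. Both changes at once yield a 28.8 kcal/mol barrier above the reactant at its lowest located minimum, in free energy (low modes after Grimme, 1 M) at ωB97M-V/def2-TZVP//B3LYP-D3(BJ)/def2-SVP in the gas phase.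

The count has a second starting point, and from there the climb is a 31.6 kcal/mol barrier above the minimum at the reactant end of the path, in electronic energy at ωB97M-V/def2-TZVP//B3LYP-D3(BJ)/def2-SVP in the gas phase.

Where does the step lead? The path ends with a reaction energy that comes to -8.6 kcal/mol between the minima at the two ends of the path, in electronic energy at ωB97M-V/def2-TZVP//B3LYP-D3(BJ)/def2-SVP in the gas phase. Beside it stands a reaction energy that comes to -15.6 kcal/mol between the minima at the two ends of the path, in electronic energy at B3LYP-D3(BJ)/def2-SVP in the gas phase. Last comes a reaction energy that comes to -2.4 kcal/mol between the separate, relaxed molecules of the two sides, in electronic energy at ωB97M-V/def2-TZVP//B3LYP-D3(BJ)/def2-SVP in the gas phase. For the energy of the whole step, the blind forecast of 6.0 kcal/mol for the reaction energy in electronic energy between the separate, relaxed molecules of the two sides at ωB97M-V/def2-TZVP//B3LYP-D3(BJ)/def2-SVP in the gas phase came out 8.4 kcal/mol too high.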